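`COC(OC)/[C:6](=[CH:3]/[CH:7]=[N:1]/C)[O:9][C:2](C)=O`

What has to be made here and what has to be broken: is it N1-C2 and O9-C2? You can check both labels in the reaction as drawn: `COC(OC)/[C:6](=[CH:3]/[CH:7]=[N:1]/C)[O:9][C:2](C)=O>>COC(OC)[C:6](/[CH:3]=[CH:7]\[N:1](C)[C:2](C)=O)=[O:9]`. The step drawn here, read from left to right, is a 1,5-shift of an acyl group from oxygen to nitrogen.

What is the molecule on the left? It is an open-chain imine with N1 as its nitrogen, and at the other end of the chain you find an enol ester. O9 is the single-bonded oxygen of that ester, and C2 is the carbonyl carbon of its acetyl group. Between N1 and O9 stand C7, C3 and C6.

What is the molecule on the right? It is a ketone and an amide in one open chain. O9 is the ketone oxygen, and N1 is the amide nitrogen.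

Which bonds are new, and which are gone? N1-C2 forms, and O9-C2 breaks. Along the chain, N1-C7 drops to a single bond and C3-C6 drops to a single bond. C7-C3 rises to a double bond, and C6-O9 rises to a double bond.

What sits at the reacting atoms? N1 bears a methyl group, and C6 bears a dimethoxymethyl group. C2 brings the methyl group and the carbonyl oxygen of the acetyl group with it.

Both reaction energies are taken between the reactant and the product, each at its lowest located minimum, the reactant side's energy being taken off the product side's; throughout this class one molecule becomes another; a single level serves throughout, B3LYP-D3(BJ)/def2-SVP in the gas phase, for geometries and harmonic frequencies too. This step's reaction energy: -9.6 kcal/mol in electronic energy, -8.6 kcal/mol with zero-point energy; the correction is +1.0 kcal/mol. With the count of molecules unchanged no vibration is won from free motion or lost to it; each vibration holds zero-point energy even at absolute zero, and the correction comes from how stiff the vibrations are on either side. Over 14,077 computed steps of every class in which one molecule becomes another (up to 26 non-hydrogen atoms), the corrections centre on a median of 0.0 kcal/mol, with four in five between -0.9 kcal/mol and +1.8 kcal/mol; where no class is known, nothing is added to the electronic reaction energy; keep a margin of 1.8 kcal/mol. In this class by itself 156 steps are counted: a median correction of +0.8 kcal/mol, with four in five from +0.3 kcal/mol to +1.3 kcal/mol; this step lies inside that range. For a further step of the class: add 0.8 kcal/mol to its electronic reaction energy to obtain the one with zero-point energy; margin 0.5 kcal/mol, as far as that range reaches from the median; neither margin says how accurate a reaction energy is at this level: each measures the spread of the correction. This step by the coarser rule: -9.6 kcal/mol unchanged, against -8.6 kcal/mol from the calculation, a gap of 1.0 kcal/mol, inside that rule's margin of 1.8 kcal/mol. With the class known, -9.6 kcal/mol plus 0.8 kcal/mol comes to -8.8 kcal/mol, which leaves 0.2 kcal/mol to the computed -8.6 kcal/mol, inside the class's margin of 0.5 kcal/mol; on this step the class's rule is the closer of the two.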